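`Cl[C:7]#[N+:9][O-:3].C/[N:1]=[CH:8]/c1cccc(OC(F)(F)F)c1`

I look at a ring of five atoms: C7, N9, O3, C8 and N1. The step as drawn is `Cl[C:7]#[N+:9][O-:3].C/[N:1]=[CH:8]/c1cccc(OC(F)(F)F)c1>>C[N:1]1[C:7](Cl)=[N:9][O:3][C@@H:8]1c1cccc(OC(F)(F)F)c1`. As drawn, from left to right, this step is a 1,3-dipolar cycloaddition of a nitrile oxide to an imine. I read the ends of the chain. C7 carries chlorine and is bonded to N9, and N9 is bonded to O3. N1 carries a methyl group. C8 carries the aryl ring with its trifluoromethoxy group. Two bonds form: C7-N1 closes one side of the ring, and O3-C8 closes the other. N1-C8 drops to a single bond. C7-N9 is drawn triple on the left and double on the right.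

So I have one saddle point to place. How high is it? Which kind of energy do I quote? From which zero do I count? I fix the convention now: unless something else is named, an energy here is an electronic energy at ωB97M-V/def2-TZVP on geometries from B3LYP-D3(BJ)/def2-SVP in the gas phase and a barrier is counted from the separated molecules. The saddle point stands at a 6.2 kcal/mol barrier in electronic energy above the separated molecules at ωB97M-V/def2-TZVP//B3LYP-D3(BJ)/def2-SVP in the gas phase.

I take the kinds of energy one at a time. The zero-point term brings me to a 7.0 kcal/mol barrier in electronic energy with zero-point energy above the separated molecules at ωB97M-V/def2-TZVP//B3LYP-D3(BJ)/def2-SVP in the gas phase. The next rung is a 6.2 kcal/mol barrier in enthalpy above the separated molecules at ωB97M-V/def2-TZVP//B3LYP-D3(BJ)/def2-SVP in the gas phase. Then I reach a 20.7 kcal/mol barrier in free energy (harmonic, 1 atm) above the separated molecules at ωB97M-V/def2-TZVP//B3LYP-D3(BJ)/def2-SVP in the gas phase. Treating the low modes differently gives a 20.4 kcal/mol barrier in free energy (low modes after Grimme, 1 atm) above the separated molecules at ωB97M-V/def2-TZVP//B3LYP-D3(BJ)/def2-SVP in the gas phase.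

One term remains. The standard state of a free energy for dissolved species is the fixed reference concentration at which each species is counted. Changing the reference gives an 18.8 kcal/mol barrier in free energy (harmonic, 1 M) above the separated molecules at ωB97M-V/def2-TZVP//B3LYP-D3(BJ)/def2-SVP in the gas phase. The last rung is an 18.5 kcal/mol barrier in free energy (low modes after Grimme, 1 M) above the separated molecules at ωB97M-V/def2-TZVP//B3LYP-D3(BJ)/def2-SVP in the gas phase.

Now the starting point. I move the zero to the complex that the two partners form. The saddle point then stands at a 12.6 kcal/mol barrier in electronic energy above the complex of the two partners at ωB97M-V/def2-TZVP//B3LYP-D3(BJ)/def2-SVP in the gas phase. On that same start I also have a 14.9 kcal/mol barrier in free energy (harmonic, 1 M) above the complex of the two partners at ωB97M-V/def2-TZVP//B3LYP-D3(BJ)/def2-SVP in the gas phase.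

How far apart do the two zeros lie? Counted from the complex of the two partners the barrier in electronic energy at B3LYP-D3(BJ)/def2-SVP in the gas phase is 8.3 kcal/mol higher than counted from the separated molecules. The depth of the complex is no sharp number here: in a double-zeta basis close partners borrow each other's basis functions, and that lowers both the complex and the transition state by a few kcal/mol against the separated molecules.

The path ends at the product ring, `CN1C(Cl)=NO[C@@H]1c1cccc(OC(F)(F)F)c1`. I note a reaction energy that comes to -37.8 kcal/mol in electronic energy between the minima at the two ends of the path at B3LYP-D3(BJ)/def2-SVP in the gas phase. I close with a reaction energy that comes to -46.9 kcal/mol in electronic energy between the minima at the two ends of the path at ωB97M-V/def2-TZVP//B3LYP-D3(BJ)/def2-SVP in the gas phase.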